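How high is the barrier of the step `C(C[C@@]([CH:2][S:8]C)(O)C(O)=O)(O)=O.O=S(=O)([CH:3]=[CH2:6])c1ccccc1>>c1c(cccc1)S([CH:3][CH2:6][C@@H:2]([S:8]C)[C@](O)(C(=O)O)CC(O)=O)(=O)=O`, and how long is C2-C6 at its transition state?

The forecaster could see the structures, the bonds that change, the level, the medium and the question; it could see no number of the calculation. The substrate carries its unpaired electron on C2, which is bonded to S8 and to a carbon bearing a hydroxyl group, a carboxylic acid group and a carboxymethyl arm. In the phenyl vinyl sulfone, C3 bears the sulfonyl group and C6 is the terminal carbon. As drawn, the step is an attack of a carbon radical on an alkene bearing an acceptor group. C2-C6 forms, C6-C3 turns into a single bond, and the unpaired electron sits on C3 in the product.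

The forecaster reasoned that the sulfur lone pair would stabilise the radical at C2 and would raise the barrier. It reasoned that the same donation would make the radical more nucleophilic. The forecaster expected the sulfonyl group to make the alkene electron-poor. It reasoned that charge transfer from the radical should then lower the barrier. Attack at the terminal carbon should also be easy. The forecaster argued that the substituted carbon beside C2 would hinder approach. It thought that the acid groups would temper the nucleophilicity. The forecaster judged that these opposing effects would fix the height of the barrier. It reasoned that a moderately exothermic addition should give an early transition state with a long forming bond. It assumed that polar assistance would stretch C2-C6 slightly and that the stabilised radical would limit this.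

The source of both geometries and energies is a neural network potential, OrbMol v2. On the energies, gas-phase electronic energy is meant, measured from the complex of the two partners.

The step faces a 7.7 kcal/mol barrier. The blind guess of 8.5 kcal/mol for the barrier ended up 0.8 kcal/mol too high. For the step as a whole, the computation gives a -16.2 kcal/mol reaction energy, between the two end minima. The start is one located arrangement of the partners, in one conformer, which need not be the lowest.

The geometry comes next. The two bonds beside the new one appear with a C6-C3 length of 1.32 Å at the reactant end of the path and S8-C2 measuring 1.70 Å at the reactant end of the path. Then come C6-C3 measuring 1.36 Å in the transition structure and S8-C2 measuring 1.73 Å in the transition state. Then come C6-C3 measuring 1.48 Å in the path's last minimum and S8-C2 measuring 1.82 Å at the path's end, with C2-C6 at 1.55 Å at the product end. The length that the question asks for is C2-C6 measuring 2.18 Å at the saddle point. The guess of 2.29 Å for C2-C6 ended up 0.11 Å too long. The potential was trained to match ωB97M-V in def2-TZVPD.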